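Question: for the step `C[C:6](Cl)=[C:5]=O.CC[C:7](C)=[C:1]=O>>CC[C@:7]1(C)[C:5](=O)[C@@:6](C)(Cl)[C:1]1=O`, how high is the barrier, and what does the transition state look like?

The forecaster could see the structures, the bonds that change, the level and the medium; it could see no number of the calculation. As drawn, from left to right, this step is a [2+2] cycloaddition of two ketenes to a cyclobutane-1,3-dione. Partner A is `C[C:6](Cl)=[C:5]=O`, which bears C5 and C6, and partner B is `CC[C:7](C)=[C:1]=O`, which bears C1 and C7.

The structures themselves give the following. C6 carries a chlorine atom and a methyl group, and C5 carries the oxygen of partner A. C7 carries a methyl group and an ethyl group, and C1 carries the oxygen of partner B. Two bonds form, C6-C1 and C5-C7. C6-C5 drops to a single bond, and C7-C1 drops to a single bond. The product ring has four atoms and keeps both carbonyl groups. Nothing in these drawings says which of the two new bonds is made at the transition state, or what height the step must pass.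

The forecaster reasoned from the substituents. It reasoned that the chlorine on C6 should make C5 the better electrophilic centre and C6 the poorer nucleophile. The forecaster thought that the two alkyl groups should make C7 electron-rich. The forecaster pictured C7 attacking C5 and C6 closing onto C1. One would then expect C5-C7 to be the leading bond and C6-C1 to lag behind it. At the transition state C5-C7 should be short and C6-C1 should be long. The forecaster concluded that with one bond largely made and the ring still open the transition state would be central. For the height, the forecaster reasoned that two fully substituted terminal carbons should raise the barrier. It reasoned that the lack of an activating aryl group on either partner should count toward the barrier as well.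

Now the calculation, beginning with the geometry. The optimised transition state carries a single imaginary frequency of 379i cm-1. Between the carbons of the chlorinated end and the central carbon of partner B, it has C6-C1 at 1.86 Å at the transition state, and the forecast of 2.90 Å for C6-C1 is 1.04 Å longer than the calculated value. Across the other pair of ring carbons, the same structure has C5-C7 at 2.89 Å, and the forecast of 1.90 Å for C5-C7 is 0.99 Å shorter than the calculated value. In the finished ring the calculation places C6-C1 at 1.56 Å at the product end of the path and C5-C7 at 1.55 Å.

The next thing to settle is how far each bond has come. By bond order is meant the Wiberg bond order in the IAO basis, by charge the IAO charge, at B3LYP-D3(BJ)/def2-SVP. The transition state has a C6-C1 bond order of 0.52 at the transition state and a C5-C7 bond order of 0.07. The two bonds of the ketene units stand at a C6-C5 bond order of 1.29 and a C7-C1 bond order of 1.53. C6-C1 has made 57% of its change in bond order, and C5-C7 has made 7% of its change in bond order. On average the two forming bonds stand at 32% of their change in bond order, and the two bonds give a synchronicity of 0.23 at the transition state. The blind forecast that the transition state would be central does not hold: this is an early transition state.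

Three further findings describe the motion and the electrons. As for the sequence, along the path C6-C1 changes before C5-C7, and the path runs in one stage. Of the stretching of the two forming bonds in the imaginary mode, C6-C1 makes up 92%. On the electrons, partner A has given up 0.31 e of charge at the transition state, and partner B has taken up 0.31 e of charge at the transition state. For the frontier orbitals, the gap from the HOMO of partner A to the LUMO of partner B at B3LYP-D3(BJ)/def2-SVP, 5.4 eV, is larger than the gap from the HOMO of partner B to the LUMO of partner A at B3LYP-D3(BJ)/def2-SVP, 4.0 eV.

That leaves the energy. Energies are given in electronic energy at B3LYP-D3(BJ)/def2-TZVP//B3LYP-D3(BJ)/def2-SVP in the gas phase, unless something else is named, and a barrier is counted from the complex of the two partners. Bringing the partners into shape costs 10.6 kcal/mol of electronic energy to distort partner A into its transition-state shape at B3LYP-D3(BJ)/def2-SVP in the gas phase. Partner B requires 26.5 kcal/mol of electronic energy to distort partner B into its transition-state shape at B3LYP-D3(BJ)/def2-SVP in the gas phase. Against these stands an electronic interaction energy of -21.6 kcal/mol between the two distorted partners at the transition state at B3LYP-D3(BJ)/def2-SVP in the gas phase. The 10.6 kcal/mol of electronic energy to distort partner A, the 26.5 kcal/mol of electronic energy to distort partner B and the electronic interaction energy of -21.6 kcal/mol between them add up to the barrier of 15.5 kcal/mol in electronic energy above the separated molecules at B3LYP-D3(BJ)/def2-SVP in the gas phase. The whole step delivers a reaction energy in electronic energy between the minima at the two ends of the path at B3LYP-D3(BJ)/def2-TZVP//B3LYP-D3(BJ)/def2-SVP in the gas phase that comes to -24.4 kcal/mol. On its way to the ring the system has to pass a barrier in electronic energy above the complex of the two partners at B3LYP-D3(BJ)/def2-TZVP//B3LYP-D3(BJ)/def2-SVP in the gas phase that comes to 24.5 kcal/mol. The blind forecast of 24.0 kcal/mol for the barrier in electronic energy above the complex of the two partners at B3LYP-D3(BJ)/def2-TZVP//B3LYP-D3(BJ)/def2-SVP in the gas phase lies 0.5 kcal/mol under the calculated value and counts as a hit. On the same geometries the more reliable ωB97M-V/def2-TZVP puts this step's reaction energy about 8 kcal/mol lower than B3LYP-D3(BJ)/def2-TZVP does, which would make it about -32 kcal/mol. ωB97M-V/def2-TZVP also gives this step a barrier of 25.7 kcal/mol above the complex of the two partners, though there it is not clearly the better level.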